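`C[Si](C)(C)O[C@@H:2]1[CH:6]=[CH:5][CH2:8][S:9]1(=O)=O`

C2 carries a trimethylsiloxy group and one hydrogen. C8 carries two hydrogens and no other group. Both are bonded to S9, and S9 carries two oxygens. C2 is joined to C6, C8 is joined to C5, and C6-C5 is the double bond between them. The reactant `C[Si](C)(C)O[C@@H:2]1[CH:6]=[CH:5][CH2:8][S:9]1(=O)=O` is a five-membered ring.

What has to happen? C2-S9 breaks. C8-S9 breaks. The sulfur leaves as `O=S=O`. C2-C6 rises to a double bond, C5-C8 rises to a double bond, and C6-C5 drops to a single bond. That gives the diene `[CH2:8]=[CH:5]/[CH:6]=[CH:2]\O[Si](C)(C)C`, with the siloxy group on C2 at one end.

Two questions now: how high is the barrier, and where does the step end? The forecaster reasoned that the parent ring should set the scale of the barrier. The forecaster reasoned that the siloxy oxygen should donate into the developing p orbital at C2, and that this should trim that barrier. It reasoned that two lost carbon-sulfur bonds should roughly balance one gained carbon-carbon pi bond plus the relief of the ring. It expected conjugation and the donor group to leave the step downhill.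

I need a convention before any energy. Barriers are counted from the reactant at its lowest located minimum; unless something else is named they are given in electronic energy, in the gas phase, at ωB97M-V/def2-TZVP//B3LYP-D3(BJ)/def2-SVP. The calculation gives a 28.3 kcal/mol barrier in electronic energy above the reactant at its lowest located minimum at ωB97M-V/def2-TZVP//B3LYP-D3(BJ)/def2-SVP in the gas phase. The blind forecast of 30.0 kcal/mol for the barrier in electronic energy above the reactant at its lowest located minimum at ωB97M-V/def2-TZVP//B3LYP-D3(BJ)/def2-SVP in the gas phase came out 1.7 kcal/mol too high, which counts as a hit. The other end of the step comes with a reaction energy of 12.9 kcal/mol in electronic energy between the separate, relaxed molecules of the two sides at ωB97M-V/def2-TZVP//B3LYP-D3(BJ)/def2-SVP in the gas phase. The blind forecast of -4.0 kcal/mol for the reaction energy in electronic energy between the separate, relaxed molecules of the two sides at ωB97M-V/def2-TZVP//B3LYP-D3(BJ)/def2-SVP in the gas phase came out 16.9 kcal/mol too low.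

Now I go through the kinds of energy for that one saddle point. Zero-point energy is the vibrational energy a molecule keeps even in its lowest vibrational state. With that term included, I have a 26.9 kcal/mol barrier in electronic energy with zero-point energy above the reactant at its lowest located minimum at ωB97M-V/def2-TZVP//B3LYP-D3(BJ)/def2-SVP in the gas phase. Enthalpy brings a 27.0 kcal/mol barrier in enthalpy above the reactant at its lowest located minimum at ωB97M-V/def2-TZVP//B3LYP-D3(BJ)/def2-SVP in the gas phase. Free energy comes next, with a 27.4 kcal/mol barrier in free energy (harmonic, 1 atm) above the reactant at its lowest located minimum at ωB97M-V/def2-TZVP//B3LYP-D3(BJ)/def2-SVP in the gas phase. With the low modes handled after Grimme, I get a 26.9 kcal/mol barrier in free energy (low modes after Grimme, 1 atm) above the reactant at its lowest located minimum at ωB97M-V/def2-TZVP//B3LYP-D3(BJ)/def2-SVP in the gas phase. Now the standard state: the harmonic route gives a 27.4 kcal/mol barrier in free energy (harmonic, 1 M) above the reactant at its lowest located minimum at ωB97M-V/def2-TZVP//B3LYP-D3(BJ)/def2-SVP in the gas phase. The Grimme route gives a 26.9 kcal/mol barrier in free energy (low modes after Grimme, 1 M) above the reactant at its lowest located minimum at ωB97M-V/def2-TZVP//B3LYP-D3(BJ)/def2-SVP in the gas phase.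

Next I fix the geometries and change the level. Keeping the structures of the saddle point and of the minima on both sides as B3LYP-D3(BJ)/def2-SVP gave them, the barrier in electronic energy above the reactant at its lowest located minimum in the gas phase is 14.4 kcal/mol at B3LYP-D3(BJ)/def2-SVP, 26.2 kcal/mol at M06-2X/def2-TZVP, 23.3 kcal/mol at ωB97X-D/6-311+G(d,p) and 28.3 kcal/mol at ωB97M-V/def2-TZVP. I take the shifts one at a time. Set against B3LYP-D3(BJ)/def2-SVP, M06-2X/def2-TZVP//B3LYP-D3(BJ)/def2-SVP raises the barrier, counted from the reactant at its lowest located minimum, by 11.9 kcal/mol, both in electronic energy in the gas phase. Then the other one: set against B3LYP-D3(BJ)/def2-SVP, ωB97X-D/6-311+G(d,p)//B3LYP-D3(BJ)/def2-SVP raises the barrier, counted from the reactant at its lowest located minimum, by 8.9 kcal/mol, both in electronic energy in the gas phase.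

Last, I put the molecule into a continuum. To begin, going from the gas phase to a conductor-like polarizable continuum model of acetonitrile at B3LYP-D3(BJ)/def2-SVP, in electronic energy, moves the barrier, counted from the reactant at its lowest located minimum, by 0.3 kcal/mol, which counts as about the same. Switching the model, going from the gas phase to the SMD (solvation model based on density) continuum model of acetonitrile at B3LYP-D3(BJ)/def2-SVP, in electronic energy, moves the barrier, counted from the reactant at its lowest located minimum, by 0.3 kcal/mol, which counts as about the same. Switching the solvent, going from the gas phase to a conductor-like polarizable continuum model of toluene at B3LYP-D3(BJ)/def2-SVP, in electronic energy, moves the barrier, counted from the reactant at its lowest located minimum, by 0.1 kcal/mol, which counts as about the same. To close, going from the gas phase to the SMD (solvation model based on density) continuum model of toluene at B3LYP-D3(BJ)/def2-SVP, in electronic energy, moves the barrier, counted from the reactant at its lowest located minimum, by 0.1 kcal/mol, which counts as about the same.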